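Both reactions share one event: the alcohol `CO` hands two hydrogens to the carbonyl group of a trifluoromethyl ketone and leaves as `C=O`. The reaction of the first member, drawn with atom labels, is `[CH3:1][OH:4].FC(F)(F)[C:5](C1OCCO1)=[O:2]>>[CH2:1]=[O:4].FC(F)(F)[C@H:5](C1OCCO1)[OH:2]`. H1 moves from C1 to C5, and H4 moves from O4 to O2. H1-C1 and O4-H4 break, while H1-C5 and H4-O2 form. C5-O2 drops to a single bond, and C1-O4 rises to a double bond. The trifluoromethyl group stays on C5 throughout, in both reactions.

The one change lies in the other substituent on C5. In the first member it is a 1,3-dioxolan-2-yl group, as in `[O:2]=[C:5](C1OCCO1)C(F)(F)F`; in the second it is a 3-cyanophenyl group, as in `N#Cc1cccc([C:5](=[O:2])C(F)(F)F)c1`. The dioxolane ring has five atoms, two of them oxygen, and joins C5 through the carbon between those oxygens. The phenyl ring has six atoms and bears its cyano group meta to C5. Either group is bonded directly to an atom that takes up a new bond, and neither group itself makes or breaks a bond in the drawn reaction.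

What does this exchange do to the barrier? Energies are given in electronic energy at ωB97M-V/def2-TZVP//B3LYP-D3(BJ)/def2-SVP in the gas phase, unless something else is named, and a barrier is counted from the separated molecules. Across the pair, from the 1,3-dioxolan-2-yl member to the 3-cyanophenyl member the barrier in electronic energy above the separated molecules at ωB97M-V/def2-TZVP//B3LYP-D3(BJ)/def2-SVP in the gas phase goes up by 6.0 kcal/mol, from 23.6 kcal/mol to 29.6 kcal/mol.

Attention now turns to the transition state of each member. The transition state is central in both members. Charges are IAO charges and bond orders are Wiberg bond orders in the IAO basis, at B3LYP-D3(BJ)/def2-SVP. The varied group stands on C5, and the bond to inspect next is H1-C5, with H1-C1 at the other end of the path of H1. How far has each come in the 1,3-dioxolan-2-yl member? There, at the transition state of the 1,3-dioxolan-2-yl member, H1-C1 and H1-C5 are about equally far along. What of the transfer of H4 between the two oxygen atoms? At the transition state of the 1,3-dioxolan-2-yl member, H4-O2 and O4-H4 are about equally far along. The same question for the other member covers all the transferring bonds at once: at the transition state of the 3-cyanophenyl member, H1-C5, H4-O2, H1-C1 and O4-H4 are about equally far along.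

Across the remaining measures of the saddle point, the two members are about the same in the mean share of their change in bond order that the four forming and breaking bonds have made, the charge on H1, the charge on C1, the charge on O4, the charge on H4, the charge on O2 and the synchronicity, all at the transition state. At the atom that carries the varied group, the charge on C5 at the transition state of the 3-cyanophenyl member, 0.20 e, is more positive than that at the transition state of the 1,3-dioxolan-2-yl member, 0.17 e.

Where does each step end? At the close of the step, the reaction energy in electronic energy between the separate, relaxed molecules of the two sides at ωB97M-V/def2-TZVP//B3LYP-D3(BJ)/def2-SVP in the gas phase for the 1,3-dioxolan-2-yl member, -6.5 kcal/mol, is lower than that for the 3-cyanophenyl member, 0.1 kcal/mol. For comparison, the barrier in electronic energy above the separated molecules at B3LYP-D3(BJ)/def2-SVP in the gas phase for the 3-cyanophenyl member, 20.5 kcal/mol, is higher than that for the 1,3-dioxolan-2-yl member, 13.8 kcal/mol.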